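The forecaster in this case could see the structures and the bonds that change, and it could see no number from the calculation. The reaction as drawn is `n1[nH]cc(-c2cc3c(=O)[nH]c([C@@H]([NH2+:4][C@:3](OC(C)(C)C)([O-:2])Oc4ccccc4)c4ccc(OC)cc4)nc3cc2)c1C.c1[nH:11][c:7](ccc1)=[O:10]>>c1(ccc(cc1)OC)[C@@H](c1nc2ccc(cc2c([nH]1)=O)-c1c(n[nH]c1)C)[NH:4][C@:3](Oc1ccccc1)(OC(C)(C)C)[OH:2].c1ccc[c:7]([OH:10])[n:11]1`. The drawing shows a proton relay by way of 2-pyridone which converts a zwitterionic tetrahedral adduct into the neutral form. On the left, C3 carries O2 and N4 together with the phenoxy and tert-butoxy groups. O2 bears a formal negative charge and N4 a formal positive one. In the pyridone, H11 stands on N11, and O10 is the carbonyl oxygen on C7. On the right, N4 and O2 carry no formal charge, O2 bears the former H11, the ring has a hydroxyl group on C7, and N11 bears no hydrogen. Two bonds form, O2-H11 and H4-O10. Two bonds break, N4-H4 and N11-H11.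

The forecaster reasoned that charges separated on nearby atoms would be very costly in the gas phase. It reasoned that the alkoxide oxygen O2 would be far more basic than anything else present. The forecaster expected neutralisation to release much energy, even after paying for the pyridine tautomer, which it mistook for the less favourable one (in the gas phase the free hydroxypyridine is slightly more stable than the pyridone). A step of that kind should have an early barrier, and only a small reorganisation of the partners should be needed. Zero-point and thermal corrections should flatten that barrier further. The forecaster reasoned that O2 was the driving end of the step, so H11 should move ahead of H4. The forecaster expected N11-H11 to be clearly stretched at the saddle point. H4 should stay closer to N4, with H4-O10 only partly formed. It reasoned that O10 would gain basicity only as N11 lost its proton.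

For the energies, the measure is gas-phase free energy (low modes after Grimme, at 298 K and 1 atm), from the minimum at the start of the path; in that minimum the molecules lie together as a single complex. The origin of the energies and coordinates is the neural network potential OrbMol v2. The step as drawn comes with a -3.8 kcal/mol reaction energy, between the path's two minima, with the products together as one complex. The computation yields a 1.3 kcal/mol barrier. The blind guess of 3.0 kcal/mol for the barrier came out 1.7 kcal/mol too high. The barrier counts from a single conformer and arrangement of the partners, and a lower one is not ruled out.

The geometry of the saddle point can now be taken bond by bond. Bond orders are Wiberg's, from GFN2-xTB. For the two bonds that break, the computed structure has N4-H4 with a bond order of 0.39 at the transition state and N11-H11 with a bond order of 0.62. For the two that form, it has O2-H11 with a bond order of 0.26 and H4-O10 with a bond order of 0.48. The guess that H11 would move ahead of H4 did not hold, as H4 is further along. Among the bonds between heavy atoms, the same structure has C3-O2 with a bond order of 1.20 and O10-C7 with a bond order of 1.32.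

Lengths give the second description, and the two outer pictures frame it. The reactant has an N4-H4 length of 1.05 Å at the path's start and N11-H11 at 1.04 Å at the start of the path. The product has O2-H11 of length 1.00 Å in the path's last minimum and H4-O10 at 0.99 Å at the end of the path. Between these two pictures, the saddle point has N4-H4 at 1.33 Å at the saddle point and O2-H11 at 1.38 Å at the saddle. Next comes N11-H11 at 1.14 Å at the transition state. The guess of 1.30 Å for N11-H11 was 0.16 Å too long. Then comes H4-O10 at 1.18 Å at the saddle. The guess of 1.40 Å for H4-O10 turned out 0.22 Å too long. The guess that H4 would stay closer to N4 did not hold, as it lies nearer O10 at the saddle. The potential was trained to match ωB97M-V/def2-TZVPD. To agree with DFT on steps of this kind, the energy of the saddle point was lowered by three tenths of a kcal/mol.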